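Question: in `C[CH2:5][N:2](N)[C:9](N)=O>>C/[CH:5]=[N:2]/N.N[CH:9]=O`, which atom of the ethyl group, if any, is most positive at the transition state of the three places along the path?

Answer. The reactant `C[CH2:5][N:2](N)[C:9](N)=O` is a urea whose substituted nitrogen bears an ethyl group and an amino group. The products are the hydrazone `C/[CH:5]=[N:2]/N` and formamide `N[CH:9]=O`. C9-H5 forms, while C5-H5 and N2-C9 break, and the reacting atoms close a ring of four at the transition state. In the calculation, where the path ends, the product molecules lie side by side in one complex.

In e, and in the order reactant end of the path, transition state, product end, the named atoms bear these IAO charges, at B3LYP-D3(BJ)/def2-SVP: H5 0.12, 0.07, 0.09; C5 -0.13, 0.14, -0.05; N2 -0.12, -0.26, -0.18; C9 0.47, 0.38, 0.32. C5 is the methylene carbon of the ethyl group, bonded to the methyl group and to the urea nitrogen, and of the three places it is at the transition state that C5 is most positive: by 0.27 e against the reactant end of the path, by 0.19 e against the product end. N2 is that urea nitrogen, placed between the methylene carbon, the amino group and the carbonyl carbon, and among the named atoms N2 has become more negative by 0.14 e on the way to the transition state, more than any other.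

Bond by bond, the Wiberg order (IAO basis, at B3LYP-D3(BJ)/def2-SVP) at the reactant end of the path, the transition state, the product end: C9-H5 0.00, 0.56, 0.89; C5-H5 0.94, 0.27, 0.00; N2-C9 1.13, 0.54, 0.00; C5-N2 0.98, 1.21, 1.80. H5 is a methylene hydrogen that ends on the carbonyl carbon C9, and among the bonds that form or break the one furthest along at the transition state is C5-H5, which breaks, at 72% of its change in bond order; the one least far along is N2-C9, which breaks, at 53%. Over the bonds that form or break (C9-H5, C5-H5 and N2-C9), and not over those that only change their order, the synchronicity at the transition state comes to 0.92; at 1 all of them would have gone through the same share of their change in bond order. The Wiberg orders of an atom's own changing bonds, summed at the reactant end of the path, then at the transition state, then at the product end: C5 (C5-H5 and C5-N2): 1.92, 1.48, 1.80, with its lowest value at the transition state; N2 (N2-C9 and C5-N2): 2.11, 1.75, 1.80, with a value at the transition state that is neither its lowest nor its highest by as much as 0.10. Of every 100 labelled carbon and hydrogen atoms, in the steps computed for this set as this one was, that have two or more changing bonds and are more positive at the transition state than at either end of the path, the sum of these bonds' orders is lowest at the transition state, by 0.10 or more against both ends, in 84, neither lowest nor highest by that much in 15, and highest in 1; C5 is one of the 84 with the lowest sum at the transition state. For the passage of H5 across the four-membered ring the calculation gives a barrier of 90.6 kcal/mol in electronic energy above the minimum at the reactant end of the path at ωB97M-V/def2-TZVP//B3LYP-D3(BJ)/def2-SVP in the gas phase.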